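I start where the forecaster started. The forecaster pictured a three-atom unit meeting a two-atom unit in a single event. The two ends of the three-atom unit would each bond to one carbon of the triple bond. The forecaster thought the unsubstituted methylene end should be open to attack and should be the readier end to bond. It reasoned that the oxygen end would be the more reluctant one. The forecaster judged that the two trifluoromethyl groups should pull electron density out of the triple bond. It reasoned that the triple bond would then readily take up density from the other molecule. The forecaster expected a climb below that of a plain alkyne, counted from a complex that it thought would be shallow. The forecaster expected the carbon-carbon contact to be the tighter of the two at the saddle point, and it expected the oxygen-carbon contact to be wider. It reasoned that both new bonds should still be long against their final values. It argued that two pi bonds would be traded for two sigma bonds, so that much energy should be released. The forecaster concluded that such a saddle point should come early.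

Now I go through the structures myself. I fix the names: partner A is `[CH2:6]=[N+:9]([O-:1])CC`, which bears O1, C6 and N9, and partner B is `FC(F)(F)[C:8]#[C:4]C(F)(F)F`, which bears C4 and C8. The whole change is `CC[N+:9](=[CH2:6])[O-:1].FC(F)(F)[C:8]#[C:4]C(F)(F)F>>CC[N:9]1[CH2:6][C:8](C(F)(F)F)=[C:4](C(F)(F)F)[O:1]1`. C6-C8 forms. O1-C4 forms. C6-N9 drops to a single bond. C8-C4 drops to a double bond. The product `CC[N:9]1[CH2:6][C:8](C(F)(F)F)=[C:4](C(F)(F)F)[O:1]1` is a ring of five atoms as drawn. It keeps the ethyl group on N9 and one trifluoromethyl group each on C8 and C4.

Which way does the electron flow run? I look at the frontier orbitals, and the gap from the HOMO of partner A to the LUMO of partner B at B3LYP-D3(BJ)/def2-SVP, 4.8 eV, is smaller than the gap from the HOMO of partner B to the LUMO of partner A at B3LYP-D3(BJ)/def2-SVP, 8.9 eV. I commit to that direction and check it with charge. A word on definitions: the charges are IAO charges and the bond orders are of Wiberg's kind, in the IAO basis, at B3LYP-D3(BJ)/def2-SVP. At the saddle point partner A has given up 0.16 e of charge at the transition state.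

Next the geometry. I take the carbon-carbon contact. The optimised saddle point has a C6-C8 distance of 2.25 Å at the transition state. On this length, the forecast of 2.20 Å for C6-C8 came out 0.05 Å too short, which counts as a hit. For scale, the finished ring has a C6-C8 distance of 1.51 Å at the product end of the path.

Now the oxygen side. The same structure shows an O1-C4 distance of 2.06 Å at the transition state. The forecast of 2.35 Å for O1-C4 came out 0.29 Å too long. The guess that the carbon-carbon contact would be the tighter of the two does not hold: O1-C4 is the shorter at the saddle point. The finished ring has an O1-C4 distance of 1.35 Å at the product end of the path.

How do the two contacts stand in bond order? Here the bond order of C6-C8 at the transition state, 0.29, and that of O1-C4, 0.32, are about the same. The old bonds I note too: the computed values are a bond order of 1.45 for C6-N9 at the transition state, a bond order of 2.43 for C8-C4 and a bond order of 1.25 for N9-O1.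

Now the energies. I set the convention once: what follows is electronic energy at ωB97M-V/def2-TZVP on geometries from B3LYP-D3(BJ)/def2-SVP in the gas phase wherever nothing else is named, with each barrier counted from the complex of the two partners. Between the two ends the calculation finds a reaction energy of -51.6 kcal/mol in electronic energy between the minima at the two ends of the path at ωB97M-V/def2-TZVP//B3LYP-D3(BJ)/def2-SVP in the gas phase. How high is the climb? I check the methods side by side, and the barrier in electronic energy above the complex of the two partners in the gas phase, always with the saddle point and the minima on both sides as optimised at B3LYP-D3(BJ)/def2-SVP, comes to 6.3 kcal/mol at B3LYP-D3(BJ)/def2-SVP, 8.0 kcal/mol at B3LYP-D3(BJ)/def2-TZVP, 5.8 kcal/mol at PBE0-D3(BJ)/def2-TZVP, 7.4 kcal/mol at ωB97X-D/def2-SVP and 8.4 kcal/mol at ωB97M-V/def2-TZVP. As to that height, the blind forecast of 12.0 kcal/mol for the barrier in electronic energy above the complex of the two partners at ωB97M-V/def2-TZVP//B3LYP-D3(BJ)/def2-SVP in the gas phase came out 3.6 kcal/mol too high.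

One question remains: where on the way does the saddle point sit? Measured by bond order, the two forming bonds have made 27% of their change in bond order on average at the transition state. Regarding its position, the blind forecast that the transition state would be early holds: the saddle point is early.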